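How far does the barrier of this hydrogen transfer depend on the kind of calculation, and what should I allow for on the next step of its class?

Begin with the groups around the reacting atoms, as drawn: `[BH3-:5][NH3+:6].C[C:3](CC1OCCO1)=[O:1]>>[BH2:5][NH2:6].C[C@@H:3](CC1OCCO1)[OH:1]`. As drawn, from left to right, this step is a transfer of two hydrogens from an amine borane to a carbonyl group.

The amine borane `[BH3-:5][NH3+:6]` is a single boron-nitrogen pair, with B5 joined to N6. Each of these two atoms carries three hydrogens and nothing else, and the drawing puts a formal negative charge on B5 and a formal positive charge on N6. Among those hydrogens, H5 sits on B5 and H6 sits on N6; the other four stay where they are.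

The other molecule, `C[C:3](=[O:1])CC1OCCO1`, is a ketone. Its carbonyl carbon C3 is double-bonded to O1 and carries a methyl group on one side and a methylene group on the other. That methylene group links C3 to a five-membered dioxolane ring, at the ring carbon standing between the two ring oxygens. The ring has two oxygens and three carbons, and none of its bonds is among those that change.

Two bonds form and two break in the same step. H6-N6 breaks and H6-O1 forms, taking H6 from nitrogen to the carbonyl oxygen. B5-H5 breaks and H5-C3 forms, taking H5 from boron to the carbonyl carbon. C3-O1 drops to a single bond.

One product is `[BH2:5][NH2:6]`, where B5 and N6 each bear two hydrogens and the drawing leaves them uncharged. The other is the alcohol `C[C@H:3]([OH:1])CC1OCCO1`: C3 now bears the former H5 and a hydroxyl group, and the drawing gives C3 one configuration.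

Geometries from B3LYP-D3(BJ)/def2-SVP; on them electronic energies in the gas phase, barriers from the complex of the two partners. The two molecules first bind to a complex that lies 14.2 kcal/mol below them at B3LYP-D3(BJ)/def2-SVP; from the separated molecules the saddle point stands at 0.8 kcal/mol: the barriers here count from the complex, where the climb starts. Keep basis-set superposition in mind: with a double-zeta basis, partners that sit close use each other's basis functions, so the complex and the saddle point both come out a few kcal/mol too low relative to the separated molecules. The barrier of this step: 15.0 kcal/mol at B3LYP-D3(BJ)/def2-SVP; 17.8 kcal/mol at ωB97M-V/def2-TZVP; the move, +2.8 kcal/mol. Eight of ten of the 155 steps of its class computed alike show a move between +2.4 kcal/mol and +4.3 kcal/mol, with a median of +3.4 kcal/mol: this step lies inside that span. Add the class's median to a barrier at B3LYP-D3(BJ)/def2-SVP: in eight of ten or more of these steps the sum lay within 1.0 kcal/mol of the barrier at ωB97M-V/def2-TZVP; on a next step of the class allow for as much. On this step itself 15.0 kcal/mol with the median added gives 18.4 kcal/mol, 0.6 kcal/mol from the 17.8 kcal/mol at ωB97M-V/def2-TZVP: within that allowance; with nothing added the two barriers lie 2.8 kcal/mol apart; this step is itself among the 155 steps counted.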